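What can be said of a step from its structures alone? Here they stand: `Clc1ccc([C:1]#[N+:6][S-:7])cc1.C[C:5](C=O)=[CH2:8]>>C[C@:5]1(C=O)[C:1](c2ccc(Cl)cc2)=[N:6][S:7][CH2:8]1`.

The forecaster pictured a linear three-atom dipole with C1 at one end and S7 at the other adding across the double bond between C5 and C8.

The step drawn here, read from left to right, is a 1,3-dipolar cycloaddition of a nitrile sulfide to an alkene.

Partner A is `[S-:7][N+:6]#[C:1]c1ccc(Cl)cc1`, which bears C1, N6 and S7, and partner B is `[CH2:8]=[C:5](C)C=O`, which bears C5 and C8.

In partner A the aryl ring with its chlorine stands on C1, and S7 is the terminal atom. In partner B, C5 carries a methyl group and the formyl group, while C8 is the methylene end. The bonds C1-C5 and S7-C8 form, and C5-C8 drops to a single bond. C1-N6 is drawn as a triple bond on the left and as a double bond on the right. The product is drawn with a five-membered ring.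

What has to be known? How long the two forming bonds are at the transition state, what that transition state looks like, and how high the barrier stands.

The forecaster reasoned that the formyl group would pull density out of the double bond and would leave C8 as the electrophilic end. It reasoned that S7 would be the softer and more nucleophilic end of the dipole. C5 was expected to resist the approach of C1, because it would become a quaternary centre carrying both the methyl and the formyl group. The forecaster concluded that C1-C5 should stay long at the transition state. The forecaster reasoned that the large radius of sulfur should keep a partial bond to S7 long even when well developed. The two forming bonds should therefore end at similar lengths, with C1-C5 a bit shorter than S7-C8 and far more stretched against its final value. The forecaster judged the dipole reactive and weakly stabilised, and it expected a good orbital match with the double bond. The forecaster reasoned that these should hold the electronic barrier down, and that counting free energy from the complex should add a further cost. The forecaster concluded that long forming bonds and a dipole still nearly linear should place the transition state early.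

Now the forming bonds, one at a time. The ring, once closed, has C1-C5 at 1.55 Å at the product end of the path; the optimised structure on the way there has C1-C5 at 2.36 Å at the transition state. The forecast of 2.35 Å for C1-C5 came out 0.01 Å too short, which counts as a hit.

For the sulfur end the same two points give S7-C8 at 1.84 Å at the product end of the path and S7-C8 at 2.43 Å at the transition state. The forecast of 2.40 Å for S7-C8 came out 0.03 Å too short, which counts as a hit.

Lengths alone leave open how much bonding exists at the saddle point, and a measure of bonding has to be fixed before that can be asked. By bond order is meant the Wiberg bond order in the IAO basis, by charge the IAO charge, at B3LYP-D3(BJ)/def2-SVP. The forming bonds show C1-C5 with a bond order of 0.23 at the transition state and S7-C8 with a bond order of 0.42. The multiple bonds of the partners stand there with C1-N6 with a bond order of 2.15 and C5-C8 with a bond order of 1.45.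

How far has each forming bond come on the scale from one end of the path to the other? C1-C5 stands at 25% of its change in bond order, and S7-C8 stands at 43% of its change in bond order. The two forming bonds have made 34% of their change in bond order on average, with a synchronicity of 0.73 at the transition state.

What kind of path is this, and where on it does the saddle point lie? Along the path the bonds change in one stage, and the blind forecast that the transition state would be early holds: this is an early transition state.

The energies come next, and their convention has to be settled beforehand. The level is ωB97M-V/def2-TZVP//B3LYP-D3(BJ)/def2-SVP in the gas phase and the energies are given in free energy (harmonic, 1 M), unless something else is named; a barrier is counted from the complex of the two partners. The overall change comes out as a -32.3 kcal/mol reaction energy in free energy (harmonic, 1 M) between the minima at the two ends of the path at ωB97M-V/def2-TZVP//B3LYP-D3(BJ)/def2-SVP in the gas phase.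

What does it cost to reach the saddle point? Part of the answer lies in bending the partners into shape: the electronic distortion energy of partner A at B3LYP-D3(BJ)/def2-SVP in the gas phase, 17.3 kcal/mol, is larger than that of partner B, 8.5 kcal/mol. The 17.3 kcal/mol of electronic energy to distort partner A, the 8.5 kcal/mol of electronic energy to distort partner B and the electronic interaction energy of -23.4 kcal/mol between them add up to the barrier of 2.4 kcal/mol in electronic energy above the separated molecules at B3LYP-D3(BJ)/def2-SVP in the gas phase.

One question remains open: how high is the climb itself? The calculation gives a barrier of 15.9 kcal/mol in free energy (harmonic, 1 M) above the complex of the two partners at ωB97M-V/def2-TZVP//B3LYP-D3(BJ)/def2-SVP in the gas phase. The blind forecast of 17.0 kcal/mol for the barrier in free energy (harmonic, 1 M) above the complex of the two partners at ωB97M-V/def2-TZVP//B3LYP-D3(BJ)/def2-SVP in the gas phase came out 1.1 kcal/mol too high, which counts as a hit.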